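What do the drawn structures alone tell us? In `CC[C:5](C(=O)OC)=[N+:7]=[N-:9]` the carbon C5 carries an ethyl group and a methyl ester group, and it is doubly bonded to N7, which bears a formal positive charge; the terminal N9 bears the negative one. In `N#C[C:1]#[C:4]C#N` the triple bond C1-C4 has a cyano group on each end, and the two ends are alike as drawn. The product `CC[C@@:5]1(C(=O)OC)[N:7]=[N:9][C:4](C#N)=[C:1]1C#N` holds a five-membered ring in which C5 has become a carbon with four different neighbours.

Which bonds must change to get there? C5-C1 forms and N9-C4 forms, both in the same step. C5-N7 drops to a single bond, and C1-C4 drops to a double bond. At the saddle point the reacting atoms form a ring of five atoms, and the ester carbonyl group is s-trans to the C5-N7 bond. Saddle point and minima on both sides were optimised at B3LYP-D3(BJ)/def2-SVP in the gas phase; every other level named below is a single point on those geometries.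

Before any energy is quoted, a sceptic asks what it is counted from and in what kind. Here barriers are counted from the separated molecules; unless something else is named they are given in electronic energy, in the gas phase, at B3LYP-D3(BJ)/def2-SVP.

How high is the barrier at the level of the geometries, and what do the other levels make of the same saddle point? How much does the answer depend on which name stands behind the number? The geometry's own level yields a 7.9 kcal/mol barrier in electronic energy above the separated molecules at B3LYP-D3(BJ)/def2-SVP in the gas phase. Next in line stands a 9.9 kcal/mol barrier in electronic energy above the separated molecules at M06-2X/6-311+G(d,p)//B3LYP-D3(BJ)/def2-SVP in the gas phase. The third level returns an 8.5 kcal/mol barrier in electronic energy above the separated molecules at PBE0-D3(BJ)/def2-TZVP//B3LYP-D3(BJ)/def2-SVP in the gas phase. From the fourth comes a 9.9 kcal/mol barrier in electronic energy above the separated molecules at ωB97M-V/def2-TZVP//B3LYP-D3(BJ)/def2-SVP in the gas phase.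

And where does the product lie against the two starting molecules? The optimisation level has a -41.7 kcal/mol reaction energy in electronic energy between the separate, relaxed molecules of the two sides at B3LYP-D3(BJ)/def2-SVP in the gas phase. The second level computes a -45.3 kcal/mol reaction energy in electronic energy between the separate, relaxed molecules of the two sides at M06-2X/6-311+G(d,p)//B3LYP-D3(BJ)/def2-SVP in the gas phase. With the third one finds a -47.4 kcal/mol reaction energy in electronic energy between the separate, relaxed molecules of the two sides at PBE0-D3(BJ)/def2-TZVP//B3LYP-D3(BJ)/def2-SVP in the gas phase. The fourth assigns a -49.0 kcal/mol reaction energy in electronic energy between the separate, relaxed molecules of the two sides at ωB97M-V/def2-TZVP//B3LYP-D3(BJ)/def2-SVP in the gas phase.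

What remains to be known is the size of each shift in the barrier against the geometry's own level, taken in the same order. To start, going from B3LYP-D3(BJ)/def2-SVP to M06-2X/6-311+G(d,p)//B3LYP-D3(BJ)/def2-SVP, in electronic energy in the gas phase, raises the barrier, counted from the separated molecules, by 2.0 kcal/mol. Then going from B3LYP-D3(BJ)/def2-SVP to PBE0-D3(BJ)/def2-TZVP//B3LYP-D3(BJ)/def2-SVP, in electronic energy in the gas phase, moves the barrier, counted from the separated molecules, by 0.5 kcal/mol, which counts as about the same. Finally, going from B3LYP-D3(BJ)/def2-SVP to ωB97M-V/def2-TZVP//B3LYP-D3(BJ)/def2-SVP, in electronic energy in the gas phase, raises the barrier, counted from the separated molecules, by 2.0 kcal/mol.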